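Start with the bonds, and keep the reaction in front of you: `O=[C:2]=[C:1](Cl)Cl.CC[C:6]#[C:5]C1CCC1>>CC[C:6]1=[C:5](C2CCC2)[C:2](=O)[C:1]1(Cl)Cl`. C1-C6 and C2-C5 have to form. C1 carries both chlorine atoms, C2 carries the oxygen, C5 carries the cyclobutyl group and C6 the ethyl group. C1-C2 drops to a single bond, and C5-C6, drawn triple on the left, stands as a double bond on the right. The product holds a new four-membered ring. As drawn, from left to right, this step is a [2+2] cycloaddition of a ketene with an alkyne to a cyclobutenone.

So what is open? How high is the saddle point on the way from the complex of the two partners to that ring? And when someone tells you "the barrier", which number do they mean? You have one saddle point and several honest ways of quoting it. Your reference from here on is the setting, unless another is named: electronic energy, ωB97M-V/def2-TZVP//B3LYP-D3(BJ)/def2-SVP, the gas phase, with a barrier measured from the complex of the two partners. On that footing the calculation gives a barrier of 15.5 kcal/mol at ωB97M-V/def2-TZVP//B3LYP-D3(BJ)/def2-SVP in the gas phase, in electronic energy, above the complex of the two partners.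

Now walk through the kinds of energy. Zero-point energy is the vibrational energy that a molecule keeps even in its lowest state. What does that term do to the saddle point? With it included, you have a barrier of 15.3 kcal/mol at ωB97M-V/def2-TZVP//B3LYP-D3(BJ)/def2-SVP in the gas phase, in electronic energy with zero-point energy, above the complex of the two partners.

And enthalpy? Here the calculation reports a barrier of 14.2 kcal/mol at ωB97M-V/def2-TZVP//B3LYP-D3(BJ)/def2-SVP in the gas phase, in enthalpy, above the complex of the two partners.

Free energy comes next, and you read a barrier of 18.5 kcal/mol at ωB97M-V/def2-TZVP//B3LYP-D3(BJ)/def2-SVP in the gas phase, in free energy (harmonic, 1 atm), above the complex of the two partners. What happens when the low modes get Grimme's treatment? You arrive at a barrier of 17.1 kcal/mol at ωB97M-V/def2-TZVP//B3LYP-D3(BJ)/def2-SVP in the gas phase, in free energy (low modes after Grimme, 1 atm), above the complex of the two partners.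

That leaves the standard state. Take the harmonic treatment again, and the computed value is a barrier of 18.5 kcal/mol at ωB97M-V/def2-TZVP//B3LYP-D3(BJ)/def2-SVP in the gas phase, in free energy (harmonic, 1 M), above the complex of the two partners. Grimme's treatment of the low modes gives a barrier of 17.1 kcal/mol at ωB97M-V/def2-TZVP//B3LYP-D3(BJ)/def2-SVP in the gas phase, in free energy (low modes after Grimme, 1 M), above the complex of the two partners.

Where does the step lead? The step has a reaction energy of -53.0 kcal/mol at B3LYP-D3(BJ)/def2-SVP in the gas phase, in electronic energy, between the minima at the two ends of the path. The calculation also gives a reaction energy of -53.2 kcal/mol at ωB97M-V/def2-TZVP//B3LYP-D3(BJ)/def2-SVP in the gas phase, in electronic energy, between the minima at the two ends of the path.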